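The forecaster thought at once of the four-membered ring with its carbonyl. The step as drawn is `CO[C:2]1=[C:4](OC)[C@@H:6](Cc2ccccc2)[C:8]1=O>>CO[C:2](/[C:4](OC)=[CH:6]\Cc1ccccc1)=[C:8]=O`.

What does the drawing say? On the left the ring holds C2, C4, C6 and C8. C2 and C4 are joined by the ring double bond, and each bears a methoxy group. C6 bears a hydrogen and the benzyl group, and C8 is the carbonyl carbon, bound to C2 and C6. On the right the ring is gone. C8-C6 breaks. C2-C4 drops to a single bond. C8-C2 rises to a double bond, and so does C4-C6. C8 stands in the open product as the central carbon of a ketene, bound to C2 and to its oxygen, and both methoxy groups stay where they were.

The step drawn here, read from left to right, is an electrocyclic ring opening of a cyclobutenone to a vinylketene.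

How high should the barrier be? The forecaster reasoned that the ring and its carbonyl should make opening easier than in a plain four-membered carbocycle. It judged that a methoxy group on the nucleophilic carbon of the ketene would be a poorly placed donor. The forecaster expected the open form to gain little beyond a normal vinylketene. The forecaster guessed a barrier from these thoughts.

How should the transition state look? The forecaster pictured the breaking bond stretched past a single bond and still short of the open product. It reasoned that bond orders should shift gradually along the path. It expected the geometry to split the difference between the two ends. The forecaster concluded that the transition state should be central, and it guessed a length for the breaking bond to go with that.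

The geometry comes next. How long is the breaking bond in the optimised structures? The ring has C8-C6 measuring 1.57 Å at the reactant end of the path, and the saddle point has C8-C6 measuring 2.27 Å at the transition state. The forecast of 2.12 Å for C8-C6 is 0.15 Å shorter than the calculated value and counts as a hit.

What does the opening cost? Here barriers are counted from the minimum at the reactant end of the path; unless something else is named they are given in electronic energy, in the gas phase, at ωB97M-V/def2-TZVP//B3LYP-D3(BJ)/def2-SVP.

Does the surrounding medium shift the climb? Going from the gas phase to the SMD (solvation model based on density) continuum model of acetonitrile at B3LYP-D3(BJ)/def2-SVP, in electronic energy, moves the barrier, counted from the reactant at its lowest located minimum, by 0.8 kcal/mol, which counts as about the same. Going from the gas phase to the SMD (solvation model based on density) continuum model of toluene at B3LYP-D3(BJ)/def2-SVP, in electronic energy, moves the barrier, counted from the reactant at its lowest located minimum, by 0.6 kcal/mol, which counts as about the same.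

And the height of the climb itself, across the methods? With the saddle point and the minima on both sides kept as optimised at B3LYP-D3(BJ)/def2-SVP, the barrier in electronic energy above the minimum at the reactant end of the path in the gas phase comes to 32.2 kcal/mol at B3LYP-D3(BJ)/def2-SVP, 37.4 kcal/mol at M06-2X/6-31G(d), 34.4 kcal/mol at PBE0-D3(BJ)/def2-TZVP, 39.3 kcal/mol at ωB97X-D/def2-SVP and 36.0 kcal/mol at ωB97M-V/def2-TZVP. The blind forecast of 27.0 kcal/mol for the barrier in electronic energy above the minimum at the reactant end of the path at ωB97M-V/def2-TZVP//B3LYP-D3(BJ)/def2-SVP in the gas phase lies 9.0 kcal/mol under the calculated value.

What separates the two ends of the path? The opening carries a reaction energy of 21.8 kcal/mol in electronic energy between the minima at the two ends of the path at ωB97M-V/def2-TZVP//B3LYP-D3(BJ)/def2-SVP in the gas phase.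

How far have the bonds come at the saddle point? For this question, the bond orders are of Wiberg's kind, in the IAO basis and the charges are IAO charges, at B3LYP-D3(BJ)/def2-SVP. At the carbonyl end of the breaking bond the calculation has C8 with a charge of 0.33 e at the reactant end of the path and C8 with a charge of 0.34 e at the transition state. At the benzyl-bearing end it has C6 with a charge of -0.15 e at the reactant end of the path and C6 with a charge of -0.23 e at the transition state.

Along the path the bonds change in one stage. The breaking bond appears as C8-C6 with a bond order of 0.32 at the transition state. Around it stand C8-C2 with a bond order of 1.37, C4-C6 with a bond order of 1.35 and C2-C4 with a bond order of 1.21. C8-C6 has covered 68% of the way to its product bond order. The blind forecast that the transition state would be central does not hold: this is a late transition state.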